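The ring in which the bonds change has six atoms, and the reaction as drawn is `Cl[C:6]1=[CH:1]C[CH:5]=[CH:4]1.COC(OC)/[CH:8]=[N:7]/C>>COC(OC)[C@@H:8]1[C@H:1]2C[C@H:5]([CH:4]=[C:6]2Cl)[N:7]1C`. As drawn, from left to right, this step is a hetero-Diels-Alder reaction of a diene with a heterodienophile. Four of the six atoms, C1, C6, C4 and C5, come from the diene `Cl[C:6]1=[CH:1]C[CH:5]=[CH:4]1`; the other two, N7 and C8, come from `C/[N:7]=[CH:8]/C(OC)OC`. Chlorine sits on C6, the dimethoxymethyl group on C8 and a methyl group on N7. Two bonds form: C1-C8 and C5-N7. C8-N7 drops to a single bond. C1-C6 drops to a single bond, C4-C5 drops to a single bond, and C6-C4 rises to a double bond. The transition state is endo, with the dimethoxymethyl group as the reference.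

Before I plan around one number for this step, I want some answers. How high is the climb? Counted from where? How much does the figure move when the method or the surrounding medium changes?

For the figures that come, unless something else is named, barriers are counted from the separated molecules and given in electronic energy, in the gas phase, at ωB97M-V/def2-TZVP//B3LYP-D3(BJ)/def2-SVP. The calculation gives a 23.1 kcal/mol barrier at ωB97M-V/def2-TZVP//B3LYP-D3(BJ)/def2-SVP in the gas phase, in electronic energy, above the separated molecules. That count starts from the two molecules kept apart. The two can also meet and form a complex, the minimum at the reactant end of the path. The same saddle point also carries a 27.7 kcal/mol barrier at ωB97M-V/def2-TZVP//B3LYP-D3(BJ)/def2-SVP in the gas phase, in electronic energy, above the complex of the two partners.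

How far apart do the two zeros lie at the level of the geometry? There, counted from the complex of the two partners the barrier in electronic energy at B3LYP-D3(BJ)/def2-SVP in the gas phase is 7.5 kcal/mol higher than counted from the separated molecules. The depth of the complex is no sharp number here: in a double-zeta basis close partners borrow each other's basis functions, and that lowers both the complex and the transition state by a few kcal/mol against the separated molecules.

Now leave the structures alone and change only the method applied to them. What happens to the figure? Level after level on the same structures (the saddle point and the minima on both sides, from B3LYP-D3(BJ)/def2-SVP), the barrier in electronic energy above the separated molecules in the gas phase reads 17.2 kcal/mol at B3LYP-D3(BJ)/def2-SVP, 23.2 kcal/mol at B3LYP-D3(BJ)/def2-TZVP, 20.6 kcal/mol at M06-2X/6-311+G(d,p), 18.4 kcal/mol at M06-2X/6-31G(d) and 23.1 kcal/mol at ωB97M-V/def2-TZVP. Each shift can also be read against the level of the geometry. First, going from B3LYP-D3(BJ)/def2-SVP to B3LYP-D3(BJ)/def2-TZVP//B3LYP-D3(BJ)/def2-SVP, in electronic energy in the gas phase, raises the barrier, counted from the separated molecules, by 6.0 kcal/mol. Next, going from B3LYP-D3(BJ)/def2-SVP to M06-2X/6-311+G(d,p)//B3LYP-D3(BJ)/def2-SVP, in electronic energy in the gas phase, raises the barrier, counted from the separated molecules, by 3.4 kcal/mol. Then, going from B3LYP-D3(BJ)/def2-SVP to M06-2X/6-31G(d)//B3LYP-D3(BJ)/def2-SVP, in electronic energy in the gas phase, raises the barrier, counted from the separated molecules, by 1.2 kcal/mol.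

Last comes the solvent, one treatment at a time. The barrier, counted from the separated molecules, moves by 0.5 kcal/mol on the way from the gas phase into a conductor-like polarizable continuum model of acetonitrile, at B3LYP-D3(BJ)/def2-SVP, in electronic energy: the two values count as about the same. Keeping that solvent and changing the model, the barrier, counted from the separated molecules, rises by 1.2 kcal/mol on the way from the gas phase into the SMD (solvation model based on density) continuum model of acetonitrile, at B3LYP-D3(BJ)/def2-SVP, in electronic energy. The barrier, counted from the separated molecules, moves by 0.3 kcal/mol on the way from the gas phase into a conductor-like polarizable continuum model of toluene, at B3LYP-D3(BJ)/def2-SVP, in electronic energy: the two values count as about the same. Keeping that second solvent and changing the model, the barrier, counted from the separated molecules, rises by 1.7 kcal/mol on the way from the gas phase into the SMD (solvation model based on density) continuum model of toluene, at B3LYP-D3(BJ)/def2-SVP, in electronic energy.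

Where does the step lead once the new ring has closed? The step has a reaction energy of -12.8 kcal/mol at B3LYP-D3(BJ)/def2-SVP in the gas phase, in electronic energy, between the minima at the two ends of the path. It has a reaction energy of -15.8 kcal/mol at ωB97M-V/def2-TZVP//B3LYP-D3(BJ)/def2-SVP in the gas phase, in electronic energy, between the minima at the two ends of the path.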